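`COc1cccc([C@H:2]2[CH:3]=[C:5](C(F)(F)F)[O:4]2)c1>>COc1cccc(/[CH:2]=[CH:3]/[C:5](C(F)(F)F)=[O:4])c1`

`FC(F)(F)[C:5]1=[CH:3][C@@H:2](C2CC2)[O:4]1>>FC(F)(F)[C:5](/[CH:3]=[CH:2]/C1CC1)=[O:4]`

Each of the two reactions drawn here, read from left to right, is a four-electron ring opening of a 2H-oxete.

What stays the same is the core. In both the 3-methoxyphenyl member and the cyclopropyl member, the starting material is a four-membered ring made of C2, C3, C5 and O4. C3 and C5 are joined by the ring double bond. C5 carries a trifluoromethyl group as well as O4, and O4 closes the ring back to C2. C3 holds one hydrogen. C2 is the saturated ring carbon: it holds one hydrogen and the varied group, and it is a stereocentre.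

In both reactions O4-C2 breaks and the ring opens. In the same step, O4-C5 rises to a double bond, C3-C2 rises to a double bond, and C5-C3 drops to a single bond.

The one group that changes from member to member sits on C2, which is itself a reacting atom, at one end of the breaking bond. In the 3-methoxyphenyl member it is a benzene ring joined to C2 through one ring carbon, with a methoxy group meta to that point. In the cyclopropyl member it is a three-membered carbon ring, joined to C2 through one of its carbons.

Each product is an open-chain ketone. C5 is the carbonyl carbon, bearing O4 and the trifluoromethyl group. C3 and C2 now share a carbon-carbon double bond, drawn trans, with the varied group on C2, which is no longer a stereocentre.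

A gap is called only where it is larger than 1.0 kcal/mol; every barrier below is an electronic energy at B3LYP-D3(BJ)/def2-SVP; either member's barrier starts from the reactant at its lowest located minimum; one set of geometries, from the gas phase, serves both media.

The 3-methoxyphenyl member comes to a barrier of 15.4 kcal/mol in the gas phase, the cyclopropyl member to one of 17.5 kcal/mol: the 3-methoxyphenyl member has the lower barrier, by 2.1 kcal/mol.

For the 3-methoxyphenyl member the barrier in a conductor-like polarizable continuum model of toluene is 14.1 kcal/mol, for the cyclopropyl member it is 16.0 kcal/mol: the 3-methoxyphenyl member has the lower barrier, by 1.9 kcal/mol.

The change from the gas phase to the conductor-like model of toluene moves the 3-methoxyphenyl member's barrier by -1.3 kcal/mol and the cyclopropyl member's by -1.5 kcal/mol: the gap (the cyclopropyl member's barrier less the 3-methoxyphenyl member's) goes from +2.1 kcal/mol to +1.9 kcal/mol and so moves by 0.2 kcal/mol.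

Among 368 counted pairs that 264 reactions of the class form, a barrier's move has a median size of 1.0 kcal/mol, a gap's move one of 0.2 kcal/mol, and eight of ten gaps move by no more than 0.5 kcal/mol; the order that is called in the gas phase, in 296 pairs, stands in the conductor-like model of toluene in 289, is turned round in none and is too close to call in 7; this pair is among those counted.

Where a further pair of the class comes in, the gap in the gas phase stands for the gap in the conductor-like model of toluene, give or take 0.5 kcal/mol in eight cases of ten; against a gap's 0.2 kcal/mol, a barrier's own median move is 1.0 kcal/mol: twice as much or more; what is counted is what the change of medium does to a pair's gap, not the error of the continuum model.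

Here the gap moves by 0.2 kcal/mol, which is within the allowance of 0.5 kcal/mol; and the order stands: the lower barrier is the 3-methoxyphenyl member's in the gas phase and in the conductor-like model of toluene.

How often such an estimate holds was counted on some computed cases of the class; for further cases it may hold less often.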